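Student: Here is the step: `CC(C)C[C:2]#[C:5][CH2:8][N+:3](C)(C)[O-:7]>>CC(C)C[C:2](=[C:5]=[CH2:8])[O:7][N:3](C)C`. The step drawn here, read from left to right, is a [2,3] shift of propargylamine N-oxides to O-allenyl hydroxylamines. Which bonds have to be made and broken, and what does the calculation say about the step?

Tutor: C2-O7 is the new bond, and C8-N3 is the bond that is lost. Take the reactant, `CC(C)C[C:2]#[C:5][CH2:8][N+:3](C)(C)[O-:7]`, on the left. It is a neutral molecule with two formal charges on bonded atoms: N3 is positive and O7 is negative. Besides O7, N3 carries two methyl groups and the methylene carbon C8. C8 is joined to C5, and C5 is tied by a triple bond to C2, the alkyne carbon that bears the isobutyl group. Now take the product, `[CH2:8]=[C:5]=[C:2](CC(C)C)[O:7][N:3](C)C`, on the right. It is a hydroxylamine with an allene on its oxygen, and it has no formal charges. O7 links C2 to N3, and N3 is left with its two methyl groups. C2 bears O7 and the isobutyl group. C2-C5 is a double bond on this side, and C5-C8 rises to a double bond. C8 is the terminal methylene end of the allene.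

All energies are electronic energies in the gas phase; by reaction energy is meant the difference between the reactant and the product, each at its lowest located minimum; both levels are run on one set of geometries, from B3LYP-D3(BJ)/def2-SVP. At B3LYP/def2-SVP this step's reaction energy is -21.2 kcal/mol; at B3LYP-D3(BJ)/def2-SVP it is -19.2 kcal/mol, a shift of +2.0 kcal/mol. In this class, with 36 steps counted, shifts run from +0.5 kcal/mol to +3.1 kcal/mol in eight cases of ten, with a median of +2.6 kcal/mol; this step is among those counted and lies inside that span. With a further step of this class in hand, the reaction energy at B3LYP-D3(BJ)/def2-SVP is estimated as the one at B3LYP/def2-SVP plus 2.6 kcal/mol, give or take 2.1 kcal/mol, as far as that span reaches from the median; that margin is on the change of level alone; in this class the margin exceeds half of the median shift (2.1 kcal/mol against 2.6 kcal/mol): eight of ten counted steps shift the same way, by anything from +0.5 kcal/mol to +3.1 kcal/mol, so the rule gives the direction rather than the size. Applied to this step, the rule turns -21.2 kcal/mol into -18.6 kcal/mol (plus 2.6 kcal/mol); the calculation at B3LYP-D3(BJ)/def2-SVP has -19.2 kcal/mol; the difference, 0.6 kcal/mol, is inside the margin; the rule aside, 2.0 kcal/mol separates the value at B3LYP/def2-SVP from the value at B3LYP-D3(BJ)/def2-SVP. With the geometries unchanged, a better level, ωB97M-V/def2-TZVP, gives this step a reaction energy of -12.8 kcal/mol.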